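`C=C(Br)/[CH:4]=[CH:3]\[CH:2]=[CH:6]/[CH3:8]`

What sits on the reacting atoms? C8 is a methyl carbon bonded to C6, and C4 carries one hydrogen and the bromine-bearing vinyl group, with C3 and C2 running between C4 and C6. The reaction as drawn is `C=C(Br)/[CH:4]=[CH:3]\[CH:2]=[CH:6]/[CH3:8]>>C=C(Br)[CH2:4]/[CH:3]=[CH:2]\[CH:6]=[CH2:8]`. The step drawn here, read from left to right, is a [1,5]-sigmatropic hydrogen shift. The two drawings settle what has to change: H8-C8 breaks and H8-C4 forms. C8-C6 rises to a double bond and C2-C3 rises to a double bond, while C6-C2 drops to a single bond and C3-C4 drops to a single bond.

Two questions remain: how high is the saddle point, and where does the product lie? The forecaster reasoned that a carbon-hydrogen bond would be partly broken at the saddle point, while the new one would be only partly made. The forecaster thought that the group on C4 could delocalize the developing electron density at that terminus. It expected further help from a delocalized cyclic array at the saddle point. The forecaster pictured the reactant as a conjugated triene with an alkyl group on the C6-C2 double bond. It reasoned that the new tetrahedral C4 would cut the bromine-bearing double bond off from the diene of the product. The new terminal double bond would also have no alkyl substitution. It judged that both losses should cost energy and that the product should lie above the reactant.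

One convention must be fixed before any energy means anything. Unless the sentence names something else, read every energy as electronic energy at ωB97M-V/def2-TZVP on geometries from B3LYP-D3(BJ)/def2-SVP in the gas phase and every barrier as measured from the reactant at its lowest located minimum. How high, then, is the saddle point? The calculation arrives at a 39.6 kcal/mol barrier above the reactant at its lowest located minimum, in electronic energy at ωB97M-V/def2-TZVP//B3LYP-D3(BJ)/def2-SVP in the gas phase. The blind forecast of 34.0 kcal/mol for the barrier in electronic energy above the reactant at its lowest located minimum at ωB97M-V/def2-TZVP//B3LYP-D3(BJ)/def2-SVP in the gas phase proved 5.6 kcal/mol too low.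

Is that figure tied to one method? The same structures can be taken through other levels. On the geometries optimised at B3LYP-D3(BJ)/def2-SVP, the saddle point's and those of the minima on both sides, the barrier in electronic energy above the reactant at its lowest located minimum in the gas phase comes to 37.4 kcal/mol at B3LYP-D3(BJ)/def2-SVP, 41.9 kcal/mol at B3LYP/6-31G(d), 36.3 kcal/mol at PBE0-D3(BJ)/def2-TZVP, 40.0 kcal/mol at ωB97X-D/def2-TZVP and 39.6 kcal/mol at ωB97M-V/def2-TZVP. Each shift deserves a check of its own. Set against B3LYP-D3(BJ)/def2-SVP, B3LYP/6-31G(d)//B3LYP-D3(BJ)/def2-SVP raises the barrier, counted from the reactant at its lowest located minimum, by 4.5 kcal/mol; both barriers are in electronic energy in the gas phase. Next, set against B3LYP-D3(BJ)/def2-SVP, PBE0-D3(BJ)/def2-TZVP//B3LYP-D3(BJ)/def2-SVP lowers the barrier, counted from the reactant at its lowest located minimum, by 1.1 kcal/mol; both barriers are in electronic energy in the gas phase. Finally, set against B3LYP-D3(BJ)/def2-SVP, ωB97X-D/def2-TZVP//B3LYP-D3(BJ)/def2-SVP raises the barrier, counted from the reactant at its lowest located minimum, by 2.6 kcal/mol; both barriers are in electronic energy in the gas phase.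

What of a surrounding continuum? Two models were tried on each of two media. Going from the gas phase to a conductor-like polarizable continuum model of acetonitrile at B3LYP-D3(BJ)/def2-SVP, in electronic energy, moves the barrier, counted from the reactant at its lowest located minimum, by 0.6 kcal/mol: the two values count as about the same. Going from the gas phase to the SMD (solvation model based on density) continuum model of acetonitrile at B3LYP-D3(BJ)/def2-SVP, in electronic energy, moves the barrier, counted from the reactant at its lowest located minimum, by 0.8 kcal/mol: the two values count as about the same. Going from the gas phase to a conductor-like polarizable continuum model of toluene at B3LYP-D3(BJ)/def2-SVP, in electronic energy, moves the barrier, counted from the reactant at its lowest located minimum, by 0.3 kcal/mol: the two values count as about the same. Going from the gas phase to the SMD (solvation model based on density) continuum model of toluene at B3LYP-D3(BJ)/def2-SVP, in electronic energy, moves the barrier, counted from the reactant at its lowest located minimum, by 0.5 kcal/mol: the two values count as about the same.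

Where does the step lead? The path carries a reaction energy of 1.3 kcal/mol between the minima at the two ends of the path, in electronic energy at ωB97M-V/def2-TZVP//B3LYP-D3(BJ)/def2-SVP in the gas phase. The calculation also has a reaction energy of 1.9 kcal/mol between the reactant and the product, each at its lowest located minimum, in electronic energy at ωB97M-V/def2-TZVP//B3LYP-D3(BJ)/def2-SVP in the gas phase. The same path shows a reaction energy of 3.1 kcal/mol between the minima at the two ends of the path, in electronic energy at B3LYP-D3(BJ)/def2-SVP in the gas phase. The blind forecast of 4.0 kcal/mol for the reaction energy in electronic energy between the reactant and the product, each at its lowest located minimum at ωB97M-V/def2-TZVP//B3LYP-D3(BJ)/def2-SVP in the gas phase proved 2.1 kcal/mol too high.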